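Two bonds change in `n1c[n:5]c2n(cnc2c1)[C@H](CCO)CCCCCC.[CH3:4][Cl:2]>>n1([C@H](CCO)CCCCCC)c2[n+:5]([CH3:4])cncc2nc1.[Cl-:2]`: N5-C4 forms and C4-Cl2 breaks. As drawn, the step is a halide displacement at carbon by the ring nitrogen of a pyridine-type ring. In the reactants N5 is an uncharged ring nitrogen with two ring neighbours, and C4 is the carbon of the chloromethane. In the products N5 bears the methyl group and a positive formal charge, and Cl2 stands alone as chloride. The side chain with its hydroxyl group appears unchanged on both sides of the arrow.

One saddle point lies between these two pictures, and it can be quoted as several numbers. What has to be known before any of them means something? Which kind of energy is it, and from where is it counted?

One convention comes before any number: counting starts at the separate molecules, in gas-phase electronic energy, except where stated. Energies and coordinates stem from a neural network potential, OrbMol v2. For this saddle point the calculation yields a barrier of 37.6 kcal/mol in electronic energy above the separate molecules. One initial conformer stands behind the barrier.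

Is bare electronic energy the quantity to quote? The next kind here is free energy, which asks how soft vibrations are handled. In the treatment of low modes after Grimme, each vibration's entropy lies between that of a harmonic oscillator and that of a free rotor, and the softer the vibration, the closer to the rotor, while zero-point energy and enthalpy stay harmonic. Free energy then brings a barrier of 50.5 kcal/mol in free energy (298 K, 1 atm, Grimme's treatment of low modes) above the separated molecules. The barrier measured from the separate molecules rises by 12.9 kcal/mol once free energy is used instead of electronic energy.

One question remains: is the count to be made from the molecules apart, or from the pair that they form? The pair brings a barrier of 42.8 kcal/mol in electronic energy above the partners' complex. From the complex of both partners the electronic barrier is 5.2 kcal/mol higher than from the separate molecules. In free energy the pair brings a barrier of 44.6 kcal/mol in free energy above the complex of the two partners. The potential was built to copy ωB97M-V with def2-TZVPD.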